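`Fc1ccccc1C[C:9]#[CH:1].C1CO[BH:3]O1`

In the alkyne, C1 is the terminal carbon of the triple bond and carries one hydrogen. Its neighbour C9 carries a methylene group, and that methylene group joins a benzene ring with a fluorine atom ortho to the point of attachment. The other partner is a five-membered ring of one boron, two oxygen and two carbon atoms. Its boron atom, B3, is bonded to both ring oxygens and to the hydrogen H3. The reaction as drawn is `Fc1ccccc1C[C:9]#[CH:1].C1CO[BH:3]O1>>Fc1ccccc1C/[CH:9]=[CH:1]/[B:3]1OCCO1`. As drawn, from left to right, this step is a hydroboration of an alkyne by a free monomeric borane, boron and hydrogen adding to one side over four centres. Reading the two sides against each other, C1-B3 and C9-H3 form and B3-H3 breaks. The triple bond between C1 and C9 is drawn as a double bond in the product, with boron on the end carbon.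

How high is the saddle point between the two ends, and does one number describe it? What becomes of that height when the kind of energy, the level and the medium change? Here the level is ωB97M-V/def2-TZVP//B3LYP-D3(BJ)/def2-SVP in the gas phase, energies are told in electronic energy and a barrier is measured from the complex of the two partners, save where something else is named. For this saddle point the calculation finds a barrier that comes to 37.6 kcal/mol above the complex of the two partners, in electronic energy at ωB97M-V/def2-TZVP//B3LYP-D3(BJ)/def2-SVP in the gas phase.

Zero-point energy comes in next, and the step then has a barrier that comes to 36.7 kcal/mol above the complex of the two partners, in electronic energy with zero-point energy at ωB97M-V/def2-TZVP//B3LYP-D3(BJ)/def2-SVP in the gas phase. Enthalpy is the next kind, with a barrier that comes to 35.6 kcal/mol above the complex of the two partners, in enthalpy at ωB97M-V/def2-TZVP//B3LYP-D3(BJ)/def2-SVP in the gas phase. The free energy of activation is the difference in Gibbs free energy between the saddle point and the starting minimum, the quantity that enters the rate constant of transition state theory. The harmonic treatment gives a barrier that comes to 39.0 kcal/mol above the complex of the two partners, in free energy (harmonic, 1 atm) at ωB97M-V/def2-TZVP//B3LYP-D3(BJ)/def2-SVP in the gas phase. With the low modes treated after Grimme, the step has a barrier that comes to 38.1 kcal/mol above the complex of the two partners, in free energy (low modes after Grimme, 1 atm) at ωB97M-V/def2-TZVP//B3LYP-D3(BJ)/def2-SVP in the gas phase. A change of standard state leads to a barrier that comes to 38.1 kcal/mol above the complex of the two partners, in free energy (low modes after Grimme, 1 M) at ωB97M-V/def2-TZVP//B3LYP-D3(BJ)/def2-SVP in the gas phase.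

What do other levels make of the same structures? Keeping the structures of the saddle point and of the minima on both sides as B3LYP-D3(BJ)/def2-SVP gave them, the barrier in electronic energy above the complex of the two partners in the gas phase is 37.4 kcal/mol at B3LYP-D3(BJ)/def2-SVP, 39.0 kcal/mol at M06-2X/6-311+G(d,p), 38.5 kcal/mol at M06-2X/def2-TZVP, 38.4 kcal/mol at ωB97X-D/6-311+G(d,p) and 37.6 kcal/mol at ωB97M-V/def2-TZVP. Taking the first of these as a shift, in electronic energy in the gas phase, the change from B3LYP-D3(BJ)/def2-SVP to M06-2X/6-311+G(d,p)//B3LYP-D3(BJ)/def2-SVP raises the barrier, counted from the complex of the two partners, by 1.6 kcal/mol.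

What does a continuum medium do to the barrier? At B3LYP-D3(BJ)/def2-SVP, in electronic energy, the SMD (solvation model based on density) continuum model of acetonitrile in place of the gas phase lowers the barrier, counted from the complex of the two partners, by 1.4 kcal/mol. Turning to the other solvent, at B3LYP-D3(BJ)/def2-SVP, in electronic energy, the SMD (solvation model based on density) continuum model of toluene in place of the gas phase lowers the barrier, counted from the complex of the two partners, by 1.1 kcal/mol.

Where does the step lead? The path has a -45.6 kcal/mol reaction energy between the minima at the two ends of the path, in electronic energy at B3LYP-D3(BJ)/def2-SVP in the gas phase. The same path shows a -43.8 kcal/mol reaction energy between the minima at the two ends of the path, in electronic energy at ωB97M-V/def2-TZVP//B3LYP-D3(BJ)/def2-SVP in the gas phase.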